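How much does the barrier of this one step depend on the level of theory?

Let us begin with the ring of atoms in which the bonds change, and with the step as drawn: `COC(=O)[C:5]1=[CH:7][CH:6]=[CH:2]C1.c1coc(C[CH:1]=[O:3])n1>>COC(=O)[C@@:5]12C[C@@H:2]([CH:6]=[CH:7]1)[C@@H:1](Cc1ncco1)[O:3]2`. Walk around that ring at the saddle point and you meet six atoms: C2, C6, C7, C5, O3 and C1. Now read the two sides of the arrow. On the left, a five-membered carbon ring carries the ester group on C5 and has its double bonds at C7-C5 and C2-C6. The second molecule has its aldehyde group, C1-O3, on a methylene attached to a five-membered ring holding oxygen and nitrogen. On the right, C2-C1 forms and C5-O3 forms. C1-O3 drops to a single bond, C2-C6 and C7-C5 drop to single bonds, and C6-C7 rises to a double bond.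

The step drawn here, read from left to right, is a hetero-Diels-Alder reaction of a diene with a heterodienophile.

The saddle point is endo and s-trans: the oxygen of the carbonyl group on C5 stands on the side of its bond to C5 away from the double bond C7-C5. This saddle point and the minima on both sides were optimised at B3LYP-D3(BJ)/def2-SVP, and each other level here is a single point on those geometries. Your question divides into three. How high is the barrier at each level? What reaction energy does each level give? How far does each barrier stand from the one at the geometry's own level?

Here the level is B3LYP-D3(BJ)/def2-SVP in the gas phase, energies are told in electronic energy and a barrier is measured from the separated molecules, save where something else is named. The calculation starts from a barrier of 16.7 kcal/mol at B3LYP-D3(BJ)/def2-SVP in the gas phase, in electronic energy, above the separated molecules. The next single point yields a barrier of 17.3 kcal/mol at PBE0-D3(BJ)/def2-TZVP//B3LYP-D3(BJ)/def2-SVP in the gas phase, in electronic energy, above the separated molecules. The third level returns a barrier of 20.6 kcal/mol at ωB97M-V/def2-TZVP//B3LYP-D3(BJ)/def2-SVP in the gas phase, in electronic energy, above the separated molecules.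

Now turn to the two ends of the path. The geometry's own level gives a -5.4 kcal/mol reaction energy at B3LYP-D3(BJ)/def2-SVP in the gas phase, in electronic energy, between the separate, relaxed molecules of the two sides. Next in line stands a -9.4 kcal/mol reaction energy at PBE0-D3(BJ)/def2-TZVP//B3LYP-D3(BJ)/def2-SVP in the gas phase, in electronic energy, between the separate, relaxed molecules of the two sides. The third level gives a -9.7 kcal/mol reaction energy at ωB97M-V/def2-TZVP//B3LYP-D3(BJ)/def2-SVP in the gas phase, in electronic energy, between the separate, relaxed molecules of the two sides.

That leaves your question itself, taken one level at a time and in the same order. From B3LYP-D3(BJ)/def2-SVP to PBE0-D3(BJ)/def2-TZVP//B3LYP-D3(BJ)/def2-SVP the barrier, counted from the separated molecules, moves by 0.6 kcal/mol: the two values count as about the same; both barriers are in electronic energy in the gas phase. For the remaining level, from B3LYP-D3(BJ)/def2-SVP to ωB97M-V/def2-TZVP//B3LYP-D3(BJ)/def2-SVP the barrier, counted from the separated molecules, rises by 3.9 kcal/mol; both barriers are in electronic energy in the gas phase.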